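The ring in which the bonds change is where this case begins: in the step `C1C[C:1]([CH:6]=[CH2:4])=[CH:8]C1.C[C:3]#[C:9]C#N>>C[C:3]1=[C:9](C#N)[CH2:4][CH:6]=[C:1]2CCC[C@H:8]21`, the reacting atoms C1, C6, C4, C9, C3 and C8 form a ring of six atoms at the saddle point. As drawn, from left to right, this step is a Diels-Alder reaction with an alkyne as the dienophile.

In `[CH2:4]=[CH:6][C:1]1=[CH:8]CCC1`, the vinyl arm ends at the methylene carbon C4 and joins the five-membered ring through C6 at C1, and C1 is double-bonded to the ring carbon C8. In `C[C:3]#[C:9]C#N`, C3 carries the methyl group and C9 carries the cyano group, with the triple bond between them. Reading the two sides against each other, C4-C9 forms and C8-C3 forms, so two new bonds close a six-membered ring in `C[C:3]1=[C:9](C#N)[CH2:4][CH:6]=[C:1]2CCC[C@H:8]21`, fused to the five-membered ring along C1-C8. As drawn, C1-C8 drops to a single bond, C4-C6 drops to a single bond, and C6-C1 rises to a double bond. C9-C3 goes from a triple to a double bond.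

The saddle point and the minima on both sides were optimised at B3LYP-D3(BJ)/def2-SVP; every other level enters as a single point on those geometries. Here the level is B3LYP-D3(BJ)/def2-SVP in the gas phase, energies are told in electronic energy and a barrier is measured from the separated molecules, save where something else is named. What happens to the barrier of this step when those structures are taken to PBE0-D3(BJ)/def2-TZVP? And what happens at ωB97X-D/def2-TZVP? Which values for the barrier and for the reaction energy stand at each level?

Taking the levels in that order, going from B3LYP-D3(BJ)/def2-SVP to PBE0-D3(BJ)/def2-TZVP//B3LYP-D3(BJ)/def2-SVP, in electronic energy in the gas phase, moves the barrier, counted from the separated molecules, by 0.3 kcal/mol: the two values count as about the same. Turning to the second single point, going from B3LYP-D3(BJ)/def2-SVP to ωB97X-D/def2-TZVP//B3LYP-D3(BJ)/def2-SVP, in electronic energy in the gas phase, raises the barrier, counted from the separated molecules, by 6.2 kcal/mol. What remains is the height of the barrier at each level. Keeping the structures of the saddle point and of the minima on both sides as B3LYP-D3(BJ)/def2-SVP gave them, the barrier in electronic energy above the separated molecules in the gas phase is 16.6 kcal/mol at B3LYP-D3(BJ)/def2-SVP, 16.9 kcal/mol at PBE0-D3(BJ)/def2-TZVP and 22.8 kcal/mol at ωB97X-D/def2-TZVP.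

Now the reaction energies, for the whole passage from the separate molecules `C=CC1=CCCC1` and `CC#CC#N` to `CC1=C(C#N)CC=C2CCC[C@H]21`. The calculation arrives at a reaction energy of -60.2 kcal/mol at B3LYP-D3(BJ)/def2-SVP in the gas phase, in electronic energy, between the separate, relaxed molecules of the two sides. Next in the same order stands a reaction energy of -65.0 kcal/mol at PBE0-D3(BJ)/def2-TZVP//B3LYP-D3(BJ)/def2-SVP in the gas phase, in electronic energy, between the separate, relaxed molecules of the two sides. The series closes with a reaction energy of -61.2 kcal/mol at ωB97X-D/def2-TZVP//B3LYP-D3(BJ)/def2-SVP in the gas phase, in electronic energy, between the separate, relaxed molecules of the two sides.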